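Student: how high is the barrier when these two molecules join in one six-membered ring of reacting atoms, and what does the transition state look like?

Tutor: Let us begin where a forecaster began who saw only the drawn structures. To keep the names straight: partner A is `C[CH:1](C)/[N:7]=[CH:4]/N`, which bears C1, C4, N7 and H1, and partner B is `C[C:3](=[O:9])O`, which bears C3 and O9. The drawn structures show what has to happen. C3-C4 forms between the two molecules, O9-H1 forms as well, and C1-H1 breaks. The double bond drawn between C4 and N7 in the starting material stands between N7 and C1 in the product `C[C:1](C)=[N:7][CH:4](N)[C:3](C)(O)[OH:9]`, and the carbonyl oxygen O9 ends as a hydroxyl group. The atoms H1, C1, N7, C4, C3 and O9 close a ring of six.

The forecaster pictured an ene-type addition with the amidine as the ene part and the acid carbonyl as its partner. It reasoned that the cost should be large, since a hydrogen on a saturated carbon would have to leave with no base to help. The forecaster thought the carbonyl carbon of the acid would be a poor partner, because the neighbouring hydroxyl lone pair should already stabilise it. The forecaster argued that both molecules would give up delocalisation on the way to the product, and that the new imine at C1 should repay only part of this. The forecaster concluded that the barrier should lie in the range it thought typical for uncatalysed ene additions to a carbonyl group. The forecaster inferred that the step would cost energy overall, and that the transition state should therefore be late. It expected C3-C4 to be already fairly short there, and it expected H1 to be more than midway across to O9.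

Now to the calculation, geometry before energy. For the new carbon-carbon contact, the optimised saddle point has a C3-C4 distance of 2.20 Å at the transition state, against a C3-C4 distance of 1.56 Å at the product end of the path. On this length: the blind forecast of 2.05 Å for C3-C4 at the transition state came out 0.15 Å too short, which counts as a hit. The hydrogen comes next. The same structure shows an O9-H1 distance of 1.14 Å and a C1-H1 distance of 1.48 Å. The forecast of 1.30 Å for O9-H1 came out 0.16 Å too long.

How far have the bonds come by another measure? A word on definitions is needed: the charges are IAO charges and the bond orders are of Wiberg's kind, in the IAO basis, at B3LYP-D3(BJ)/def2-SVP. By that measure, C3-C4 stands at 36% of its change in bond order at the transition state, while O9-H1 stands at 65% of its change in bond order and C1-H1 stands at 67% of its change in bond order. For the whole set, the three forming and breaking bonds have made 56% of their change in bond order on average. As to where the saddle point lies along the path, the blind forecast that the transition state would be late does not hold: the transition state is central.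

A look at the electrons between the two molecules: partner A has given up 0.15 e of charge at the transition state. On the carbonyl carbon the calculation finds 0.53 e on C3 at the reactant end of the path and 0.41 e on C3 at the transition state.

That leaves your question about the height. The convention is this: unless something else is named, an energy here is an electronic energy at ωB97M-V/def2-TZVP on geometries from B3LYP-D3(BJ)/def2-SVP in the gas phase, and a barrier is counted from the complex of the two partners. Between its two ends the step has a reaction energy in electronic energy between the minima at the two ends of the path at ωB97M-V/def2-TZVP//B3LYP-D3(BJ)/def2-SVP in the gas phase that comes to 15.9 kcal/mol. The climb itself is a barrier in electronic energy above the complex of the two partners at ωB97M-V/def2-TZVP//B3LYP-D3(BJ)/def2-SVP in the gas phase that comes to 65.1 kcal/mol. Set against that number, the blind forecast of 40.0 kcal/mol for the barrier in electronic energy above the complex of the two partners at ωB97M-V/def2-TZVP//B3LYP-D3(BJ)/def2-SVP in the gas phase came out 25.1 kcal/mol too low.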